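The bonds to be made and broken are read off the atom labels of `CC(C)N=[C:9]=[N:2]C.[O:4]=[CH:6][OH:7]>>CC(C)/N=[C:9](/[NH:2]C)[O:4][CH:6]=[O:7]`. The step drawn here, read from left to right, is an addition of a carboxylic acid to a carbodiimide over a ring of six, giving the O-acylisourea. On the left stand two molecules. The carbodiimide `C[N:2]=[C:9]=NC(C)C` has C9 as its central carbon, with one double bond to N2 and another to a second nitrogen. N2 bears a methyl group, and the second nitrogen bears an isopropyl group. The acid is formic acid, `[O:4]=[CH:6][OH:7]`: C6 carries one hydrogen, a double bond to O4 and a single bond to O7, and O7 carries H7. On the right, N2-H7 forms: H7 passes from O7 to N2, and O7-H7 is lost. C9-O4 is a new bond, and its oxygen is the one drawn with the double bond in the acid. N2-C9 drops to a single bond. O4-C6 drops to a single bond, and C6-O7 rises to a double bond. The product `C[NH:2]/[C:9](=N/C(C)C)[O:4][CH:6]=[O:7]` has three neighbours at C9: N2, O4 and, through a double bond, the nitrogen bearing the isopropyl group. N2 carries its methyl group, the former H7 and C9. O4 links C9 to C6, and C6 with its hydrogen and O7 makes up a formyl group. One set of geometries, optimised at B3LYP-D3(BJ)/def2-SVP, serves both levels; by reaction energy is meant the difference between the separate, relaxed molecules of the two sides; electronic energies in the gas phase are used throughout. For this step the calculation gives a reaction energy of -17.1 kcal/mol at M06-2X/def2-TZVP and of -17.9 kcal/mol at ωB97M-V/def2-TZVP, a shift of -0.8 kcal/mol. Among the 71 steps counted for this class, the same change of level shifts the reaction energy by -1.1 kcal/mol in the median, by -1.4 kcal/mol to -0.8 kcal/mol in eight of ten; not among those counted, this step lies at the upper end of that span. On a further step of the class, take 1.1 kcal/mol off the value at M06-2X/def2-TZVP, and the result estimates that step's reaction energy at ωB97M-V/def2-TZVP; 0.3 kcal/mol is the margin, as far as that span reaches from the median; the margin tells how well the one level can stand in for the other in this class, not how accurate either is. On this step: -17.1 kcal/mol less 1.1 kcal/mol gives -18.2 kcal/mol; at ωB97M-V/def2-TZVP the calculation gives -17.9 kcal/mol, a gap of 0.3 kcal/mol, inside the margin; the rule aside, 0.8 kcal/mol separates the value at M06-2X/def2-TZVP from the value at ωB97M-V/def2-TZVP.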